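`C/[CH:9]=[CH:7]/[CH2:8][SiH2:6]c1ccc([N+](=O)[O-])cc1>>C[C@H:9]([CH:7]=[CH2:8])[SiH2:6]c1ccc([N+](=O)[O-])cc1`

`C[Si](C)(C)C[SiH2:6][CH2:8]/[CH:7]=[CH:9]/C>>C[Si](C)(C)C[SiH2:6][C@H:9](C)[CH:7]=[CH2:8]`

Read from left to right, both reactions drawn here are of one class: each is a 1,3-silyl shift of an allylsilane.

Common to the 4-nitrophenyl member and the (trimethylsilyl)methyl member is a butenyl chain on a silicon atom, Si6, which also carries a pair of hydrogen atoms. The chain starts at the methylene carbon C8, bound to Si6, and continues to C7, which is joined by a double bond to C9; C9 bears a methyl group. In both reactions, Si6-C9 forms and Si6-C8 breaks. C8-C7 rises to a double bond, and C7-C9 drops to a single bond. Each product is a silane in which Si6 is bound to C9, and C9 carries the methyl group, one hydrogen atom and a vinyl group made of C7 and C8. The one group that is changed stands directly on Si6, the atom at which one bond forms and another breaks. In the 4-nitrophenyl member, Si6 is bound to a carbon of a benzene ring with a nitro group para to silicon. In the (trimethylsilyl)methyl member, Si6 is bound to a methylene carbon, which is also bound to a further silicon atom bearing three methyl groups. This group remains on Si6 in each product.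

The zero of both barriers is the reactant at its lowest located minimum; gaps of 1.0 kcal/mol or less are left uncalled; electronic energy and the level B3LYP-D3(BJ)/def2-SVP apply to every barrier here; both media use one set of geometries, optimised in the gas phase.

For the 4-nitrophenyl member the barrier in the gas phase is 48.8 kcal/mol, for the (trimethylsilyl)methyl member it is 50.6 kcal/mol; between the two lies a gap of 1.8 kcal/mol, the 4-nitrophenyl member being the lower.

In a conductor-like polarizable continuum model of acetonitrile, the 4-nitrophenyl member has a barrier of 48.3 kcal/mol and the (trimethylsilyl)methyl member one of 50.4 kcal/mol: the two lie 2.1 kcal/mol apart, and the 4-nitrophenyl member has the lower barrier.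

The 4-nitrophenyl member's barrier moves by -0.5 kcal/mol from the gas phase to the conductor-like model of acetonitrile, the (trimethylsilyl)methyl member's by -0.2 kcal/mol; the (trimethylsilyl)methyl member's barrier less the 4-nitrophenyl member's makes a gap of +1.8 kcal/mol before the change and of +2.1 kcal/mol after, a move of 0.3 kcal/mol.

Across 245 counted pairs of 186 reactions in this class, the sizes of the moves have these medians: 1.1 kcal/mol for a barrier, 0.3 kcal/mol for a gap; for eight of ten gaps the move is 0.9 kcal/mol or less; where the gap is called in the gas phase, in 158 pairs, the order holds in the conductor-like model of acetonitrile in 152, turns in none and is too close to call in 6; this pair is one of those counted.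

With a further pair of the class in view, carry the gap over from the gas phase to the conductor-like model of acetonitrile unchanged and allow 0.9 kcal/mol, which covers eight cases of ten; the barriers themselves move at least twice as far: 1.1 kcal/mol in the median against 0.3 kcal/mol; the 0.9 kcal/mol comes from the spread of the gaps' moves and says nothing of the error of the continuum model.

For this pair the gap's move is 0.3 kcal/mol: within the 0.9 kcal/mol that covers eight cases of ten; the 4-nitrophenyl member has the lower barrier in the gas phase and in the conductor-like model of acetonitrile alike: the order holds.

How often such an estimate holds was counted on some computed cases of the class; for further cases it may hold less often.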